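What has to be made and what has to be broken in this step, `C[C:11]1=[CH:10][CH2:4][C:5](c2ccoc2)=[CH:6][CH2:9]1>>C[c:11]1[cH:10][cH:4][c:5](-c2ccoc2)[cH:6][cH:9]1.[H][H]`?

The step drawn here, read from left to right, is a loss of dihydrogen from a cyclohexa-1,4-diene to an arene.

The new bond is H4-H9, and H4-C4 and C9-H9 are the two bonds that break. H4 leaves C4, H9 leaves C9, and the pair makes up the dihydrogen molecule on the product side. Now take the molecules one at a time. The left side holds a single molecule, the diene, a six-membered carbon ring in which C4 and C9 are the methylene carbons. Each of them carries two hydrogens, and one of these is the named H4 or H9. C4 stands between C10 and C5, and C9 stands between C6 and C11. A methyl group sits on C11. A furan ring sits on C5, joined through a ring carbon one atom removed from its oxygen. The right side holds two molecules: dihydrogen and the arene, a benzene ring with C11 and C5 para to each other, in which C4 and C9 each carry one hydrogen. C4-C10, C4-C5, C11-C9 and C9-C6 are drawn single in the diene and gain double-bond character in the arene. C10-C11 and C6-C5 are drawn double in the diene and are ring bonds of the arene.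

All energies are electronic energies in the gas phase; by reaction energy is meant the difference between the separate, relaxed molecules of the two sides; the two levels differ in how the energy is computed, not in the structures: the geometries are those of B3LYP-D3(BJ)/def2-SVP.

For this step the calculation gives a reaction energy of 1.1 kcal/mol at B3LYP-D3(BJ)/def2-SVP and of 3.6 kcal/mol at ωB97M-V/def2-TZVP, a shift of +2.5 kcal/mol.

For this class (117 counted steps), the shift has a median of +2.7 kcal/mol, eight of ten from +2.3 kcal/mol to +3.5 kcal/mol; this step is among those counted and lies inside that span.

Given a further step of the class, add 2.7 kcal/mol to its reaction energy at B3LYP-D3(BJ)/def2-SVP to estimate the one at ωB97M-V/def2-TZVP, with a margin of 0.8 kcal/mol (how far that span reaches from its median); the margin tells how well the one level can stand in for the other in this class, not how accurate either is.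

Worked on this step, 1.1 kcal/mol plus 2.7 kcal/mol makes 3.8 kcal/mol; the calculation at ωB97M-V/def2-TZVP has 3.6 kcal/mol, a gap of 0.2 kcal/mol, inside the margin.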